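Read from the drawn reaction, `O=[C:5]1[O:8][CH2:3][C@H:2]1C(F)(F)F>>O=[C:5]=[O:8].FC(F)(F)[CH:2]=[CH2:3]`, a trifluoromethyl group and one hydrogen sit on C2, whose configuration is specified; C3 is a methylene carbon; C5 is a carbonyl carbon, and O8 is an oxygen joined to C5 and C3. As drawn, from left to right, this step is a loss of carbon dioxide from a beta-lactone ([2+2] cycloreversion to an alkene).

The reactant is one molecule built on a four-membered ring of C2, C3, O8 and C5. Around that ring, C2 is bonded to C3, C3 to O8, O8 to C5 and C5 back to C2. The ring therefore contains the ester linkage, with C5 holding the carbonyl oxygen outside the ring and O8 as the ring oxygen. The trifluoromethyl group also stands outside the ring, on the carbon directly bonded to the carbonyl carbon. C3 bears two hydrogens beyond its two ring bonds.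

Two bonds break. C2-C5 is the carbon-carbon bond between the carbon bearing the trifluoromethyl group and the carbonyl carbon. C3-O8 is the carbon-oxygen bond between the methylene carbon and the ring oxygen. These two bonds share no atom, and each of the four ring atoms belongs to one of them. The other two ring bonds remain, and their orders change. The trifluoromethyl group stays on its carbon, and the carbonyl oxygen stays on its carbon.

The ring is gone from the products, and two double bonds are new. C2-C3 rises to a double bond, giving an alkene in which C2 bears the trifluoromethyl group and one hydrogen and C3 is a methylene end. O8-C5 rises to a double bond, and C5 now bears two doubly bonded oxygens as carbon dioxide. The configuration specified at C2 has no counterpart in the alkene.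

B3LYP-D3(BJ)/def2-SVP for energies, geometries and harmonic frequencies alike, an ideal gas at 298.15 K and 1 atm; in this class one molecule passes through the saddle point, and barriers count from the reactant at its lowest located minimum. Added here are the changes in zero-point energy and thermal enthalpy and the entropy term, which is minus the temperature times the change in entropy. The barrier goes from 39.9 kcal/mol in electronic energy to 36.5 kcal/mol in free energy: by -3.4 kcal/mol. The entropy term alone comes to -0.8 kcal/mol: a single molecule keeps its translation and nearly all its rotation on the way to the saddle point. Over 170 counted reactions of the class: a median of -2.9 kcal/mol, -3.4 kcal/mol to -2.3 kcal/mol for four in five; here it lies at the lower end of that range. Taking 2.9 kcal/mol off the electronic barrier of each of these reactions gave the one in free energy to within 0.6 kcal/mol in at least four cases in five: the margin to keep. 39.9 kcal/mol less 2.9 kcal/mol leaves 37.0 kcal/mol; computed: 36.5 kcal/mol; the gap, 0.5 kcal/mol, lies inside the margin.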